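In `O=C[C:1](CCC/[CH:9]=[CH:8]/[CH:7]=[CH2:4])=[CH2:6]>>O=C[C@:1]12CCC[C@@H:9]1[CH:8]=[CH:7][CH2:4][CH2:6]2`, two new bonds have to be made, C4-C6 and C9-C1, and no bond breaks outright. C4-C7 drops to a single bond, C8-C9 drops to a single bond and C6-C1 drops to a single bond, while C7-C8 rises to a double bond. As drawn, from left to right, this step is an intramolecular Diels-Alder reaction. Three methylene groups link C1 to C9 in the reactant. The product as drawn is bicyclic, a six-membered ring fused to a five-membered ring, and the aldehyde group stands on a ring-fusion carbon.

How high is the saddle point between these two structures? And what exactly is meant by its barrier: which kind of energy, counted from which point? The convention comes first: unless something else is named, an energy here is an electronic energy at ωB97M-V/def2-TZVP on geometries from B3LYP-D3(BJ)/def2-SVP in the gas phase, and a barrier is counted from the reactant at its lowest located minimum. The calculation gives the saddle point a 25.6 kcal/mol barrier in electronic energy above the reactant at its lowest located minimum at ωB97M-V/def2-TZVP//B3LYP-D3(BJ)/def2-SVP in the gas phase.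

The first step away from the bare electronic energy is the zero-point energy, and the saddle point then has a 26.5 kcal/mol barrier in electronic energy with zero-point energy above the reactant at its lowest located minimum at ωB97M-V/def2-TZVP//B3LYP-D3(BJ)/def2-SVP in the gas phase. Seen as a shift, going from electronic energy to electronic energy with zero-point energy at B3LYP-D3(BJ)/def2-SVP in the gas phase moves the barrier, counted from the reactant at its lowest located minimum, by 0.9 kcal/mol, which counts as about the same. Enthalpy comes next, with a 25.1 kcal/mol barrier in enthalpy above the reactant at its lowest located minimum at ωB97M-V/def2-TZVP//B3LYP-D3(BJ)/def2-SVP in the gas phase. Going from electronic energy to enthalpy at B3LYP-D3(BJ)/def2-SVP in the gas phase moves the barrier, counted from the reactant at its lowest located minimum, by 0.5 kcal/mol, which counts as about the same. The free energy is the next kind, and the harmonic treatment yields a 30.1 kcal/mol barrier in free energy (harmonic, 1 atm) above the reactant at its lowest located minimum at ωB97M-V/def2-TZVP//B3LYP-D3(BJ)/def2-SVP in the gas phase. As a shift, going from electronic energy to free energy (harmonic, 1 atm) at B3LYP-D3(BJ)/def2-SVP in the gas phase raises the barrier, counted from the reactant at its lowest located minimum, by 4.5 kcal/mol.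

The treatment of low modes after Grimme places each vibration's entropy between that of a harmonic oscillator and that of a free rotor, closer to the rotor the softer the vibration, and it leaves zero-point energy and enthalpy harmonic. That treatment yields a 28.8 kcal/mol barrier in free energy (low modes after Grimme, 1 atm) above the reactant at its lowest located minimum at ωB97M-V/def2-TZVP//B3LYP-D3(BJ)/def2-SVP in the gas phase. Going from electronic energy to free energy (low modes after Grimme, 1 atm) at B3LYP-D3(BJ)/def2-SVP in the gas phase raises the barrier, counted from the reactant at its lowest located minimum, by 3.2 kcal/mol.

The standard state is the remaining item. The harmonic free energy at the other standard state comes to a 30.1 kcal/mol barrier in free energy (harmonic, 1 M) above the reactant at its lowest located minimum at ωB97M-V/def2-TZVP//B3LYP-D3(BJ)/def2-SVP in the gas phase. With the low modes after Grimme, the same standard state brings a 28.8 kcal/mol barrier in free energy (low modes after Grimme, 1 M) above the reactant at its lowest located minimum at ωB97M-V/def2-TZVP//B3LYP-D3(BJ)/def2-SVP in the gas phase.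

From where is the count made? Every figure so far starts at the reactant at its lowest located minimum. The minimum at the reactant end of the path is a starting point of its own, and from it the calculation gives a 23.9 kcal/mol barrier in electronic energy above the minimum at the reactant end of the path at ωB97M-V/def2-TZVP//B3LYP-D3(BJ)/def2-SVP in the gas phase.

Where does the step lead? The step has a reaction energy of -31.7 kcal/mol in electronic energy between the minima at the two ends of the path at ωB97M-V/def2-TZVP//B3LYP-D3(BJ)/def2-SVP in the gas phase. The same path has a reaction energy of -27.4 kcal/mol in electronic energy between the minima at the two ends of the path at B3LYP-D3(BJ)/def2-SVP in the gas phase.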